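`C[C:3](C)=[CH:8]/[C:1](N)=[CH:7]/N`

One bond has to be made in this step, C3-C7, and none has to be broken. Around it the drawn structures shift their double bonds: C1-C7 drops to a single bond, C3-C8 drops to a single bond, and C1-C8 rises to a double bond. The open chain `C[C:3](C)=[CH:8]/[C:1](N)=[CH:7]/N` carries two methyl groups on C3, one amino group on C1 and one on C7. Joining its two ends gives `C[C:3]1(C)[CH:8]=[C:1](N)[CH:7]1N`, a ring of four carbon atoms as drawn. At the saddle point the reacting atoms form a ring of four atoms, C3, C8, C1 and C7. The whole change reads `C[C:3](C)=[CH:8]/[C:1](N)=[CH:7]/N>>C[C:3]1(C)[CH:8]=[C:1](N)[CH:7]1N`.

The saddle point and the minima on both sides of it were optimised at B3LYP-D3(BJ)/def2-SVP in the gas phase. The other levels discussed below are single points on those structures. Three questions are open. How high is the barrier at the level that produced the geometries? What do the other levels give for it? How much does the number move from one level to another?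

A convention for the energies is needed at this point: unless something else is named, an energy here is an electronic energy at B3LYP-D3(BJ)/def2-SVP in the gas phase, and a barrier is counted from the minimum at the reactant end of the path. For the ring closure, the level of the geometries yields a 35.2 kcal/mol barrier in electronic energy above the minimum at the reactant end of the path at B3LYP-D3(BJ)/def2-SVP in the gas phase. A single point then gives a 36.4 kcal/mol barrier in electronic energy above the minimum at the reactant end of the path at B3LYP/def2-SVP//B3LYP-D3(BJ)/def2-SVP in the gas phase. The remaining single point returns a 36.8 kcal/mol barrier in electronic energy above the minimum at the reactant end of the path at ωB97M-V/def2-TZVP//B3LYP-D3(BJ)/def2-SVP in the gas phase.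

The reaction energies are a separate matter. The geometry's own level finds a reaction energy of 9.7 kcal/mol in electronic energy between the minima at the two ends of the path at B3LYP-D3(BJ)/def2-SVP in the gas phase. Next comes a reaction energy of 10.7 kcal/mol in electronic energy between the minima at the two ends of the path at B3LYP/def2-SVP//B3LYP-D3(BJ)/def2-SVP in the gas phase. The list closes with a reaction energy of 6.4 kcal/mol in electronic energy between the minima at the two ends of the path at ωB97M-V/def2-TZVP//B3LYP-D3(BJ)/def2-SVP in the gas phase.

What remains is the movement of the barrier, level by level, for this one saddle point. Set against B3LYP-D3(BJ)/def2-SVP, B3LYP/def2-SVP//B3LYP-D3(BJ)/def2-SVP raises the barrier, counted from the minimum at the reactant end of the path, by 1.1 kcal/mol, both in electronic energy in the gas phase. Set against B3LYP-D3(BJ)/def2-SVP, ωB97M-V/def2-TZVP//B3LYP-D3(BJ)/def2-SVP raises the barrier, counted from the minimum at the reactant end of the path, by 1.6 kcal/mol, both in electronic energy in the gas phase.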